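What happens at the labelled atoms of `C[C:1](C)=[S+:7][O-:2].C[C:3]#[C:6]c1ccco1>>C[C:1]1(C)[S:7][O:2][C:6](c2ccco2)=[C:3]1C`, and what barrier does the calculation give for this step?

Two methyl groups sit on C1 of the sulfine `C[C:1](C)=[S+:7][O-:2]`. C1 is doubly bonded to S7, which carries the formal positive charge and is singly bonded to O2, the bearer of the formal negative charge. In the alkyne `C[C:3]#[C:6]c1ccco1`, C3 carries a methyl group and C6 a furan ring, attached through the ring carbon next to the furan oxygen. As drawn, from left to right, this step is a 1,3-dipolar cycloaddition of a sulfine (a thiocarbonyl oxide) to an alkyne. Two bonds form: C1-C3 joins the carbon with the two methyl groups to the methyl-bearing end of the alkyne, and O2-C6 joins the oxygen to the furan-bearing end. C1-S7 drops to a single bond. C3-C6, a triple bond in the alkyne, is a double bond in the product `C[C:3]1=[C:6](c2ccco2)[O:2][S:7][C:1]1(C)C`. This product is a five-membered ring of C1, S7, O2, C6 and C3, and it carries no formal charges.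

Barriers are told in electronic energy, at B3LYP-D3(BJ)/def2-SVP; nothing was optimised in a solvent model: the gas-phase geometries are kept, and the energy in such a model is computed on them as they are; every barrier is taken from the separated molecules. This step's barrier stands at 14.7 kcal/mol in the gas phase and at 18.0 kcal/mol in a conductor-like polarizable continuum model of acetonitrile: a change of +3.3 kcal/mol. Across the 695 steps counted in this class, eight of ten shifts lie from +1.5 kcal/mol to +4.2 kcal/mol, around a median of +3.1 kcal/mol; this step is one of the counted; it lies within that span. As for a further step of this class, to get the barrier in the conductor-like model of acetonitrile, add 3.1 kcal/mol to the one in the gas phase; the margin on that is 1.6 kcal/mol (so far does the span reach from its median); such a margin leaves the continuum model's own error aside; the margin of this class is larger than half of its median shift (1.6 kcal/mol against 3.1 kcal/mol): in eight of ten counted steps the barrier shifts the same way, by +1.5 kcal/mol at one end and +4.2 kcal/mol at the other. This step's barrier by the rule is 14.7 kcal/mol plus 3.1 kcal/mol, which is 17.8 kcal/mol; the barrier computed in the conductor-like model of acetonitrile is 18.0 kcal/mol; the two lie 0.2 kcal/mol apart, inside the margin; the barrier in the gas phase, left as it is, lies 3.3 kcal/mol from the value computed in the conductor-like model of acetonitrile. Oxidised sulfur needs a larger basis than def2-SVP. With the geometries unchanged, a better level, ωB97M-V/def2-TZVP, gives this step a gas-phase barrier of 25.1 kcal/mol.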